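`FC(F)[C:2]#[N+:4][S-:6].C[C:7](C)=[N:3]C(F)(F)F`

Which bonds have to be made and broken between C2, N3, N4, S6 and C7 in `FC(F)[C:2]#[N+:4][S-:6].C[C:7](C)=[N:3]C(F)(F)F>>C[C:7]1(C)[S:6][N:4]=[C:2](C(F)F)[N:3]1C(F)(F)F`?

The step drawn here, read from left to right, is a 1,3-dipolar cycloaddition of a nitrile sulfide to an imine.

What is made? Two bonds form: C2-N3 joins the nitrile carbon to the imine nitrogen, and S6-C7 joins the sulfur to the imine carbon.

What is lost? No bond between the labelled atoms breaks outright, but two change as drawn. N3-C7 drops to a single bond. C2-N4 is a triple bond on the reactant side and a double bond on the product side.

What are the two molecules on the reactant side? The nitrile sulfide `FC(F)[C:2]#[N+:4][S-:6]` offers a chain of three reacting atoms, C2, N4 and S6, with a formal positive charge on N4 and a formal negative charge on S6. The imine `C[C:7](C)=[N:3]C(F)(F)F` is neutral, and its reacting pair is C7 and N3.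

What sits at the reacting atoms? C2 carries a difluoromethyl group. C7 carries two methyl groups. N3 carries a trifluoromethyl group.

What stands on the product side? The single molecule `C[C:7]1(C)[S:6][N:4]=[C:2](C(F)F)[N:3]1C(F)(F)F` is neutral as drawn, and C7, S6, N4, C2 and N3 make up its five-membered ring.

A single level serves throughout, B3LYP-D3(BJ)/def2-SVP in the gas phase, for geometries and harmonic frequencies too; in this class two molecules become one; a reaction energy here is the product side's energy less the reactant side's, taken between the separate, relaxed molecules of the two sides; free energies are for ideal gases at 298.15 K, each species at 1 atm.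

The correction of this step is +19.4 kcal/mol: its reaction energy is -43.0 kcal/mol in electronic energy and -23.6 kcal/mol in free energy.

By itself the entropy term is +17.0 kcal/mol: of two molecules' translation and rotation only one molecule's is left in the product; beside the entropy term stands +2.4 kcal/mol of zero-point energy and thermal enthalpy.

For the 22,021 computed steps of whatever class in which two molecules become one, the largest with 28 non-hydrogen atoms, the middle one of the corrections is +18.1 kcal/mol; four in five stay between +16.1 kcal/mol and +19.7 kcal/mol; for a step whose class is not counted, that gives: electronic reaction energy plus 18.1 kcal/mol, margin 2.0 kcal/mol. That count is mostly of cycloadditions, though, and a whole class of any kind can lie outside its margin, often at about 15 kcal/mol.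

In this one class 69 steps are counted: median correction +17.5 kcal/mol, four fifths of them between +15.9 kcal/mol and +18.8 kcal/mol; this step lies over that range.

The class's rule gives a further step's reaction energy in free energy as its electronic reaction energy plus 17.5 kcal/mol, give or take 1.6 kcal/mol (how far that range reaches from its median); neither margin says how accurate a reaction energy is at this level: each measures the spread of the correction.

Worked on this step, the rule by the count of molecules gives -24.9 kcal/mol; computed: -23.6 kcal/mol; 1.3 kcal/mol apart, inside the count's margin of 2.0 kcal/mol.

The class's rule yields -43.0 kcal/mol plus 17.5 kcal/mol, that is -25.5 kcal/mol, and leaves 1.9 kcal/mol to the computed -23.6 kcal/mol: outside the class's margin of 1.6 kcal/mol; here the coarser rule comes nearer.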